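Student: How high is the barrier for turning `[CH:8]#[C:9][C:4]1=[CH:3][C:5](O)=[C:1]1N` into `NC1=C(O)C=C=C=C1`, and what does the transition state look like?

Tutor: Let us begin where a forecaster began who saw only the drawn structures. The forecaster thought of a ring expansion on seeing them. It reasoned that the four-membered ring would be a costly place for the molecule to sit, and that the six-membered product should be the happier arrangement. The forecaster concluded that a great deal of energy would be released. From that it inferred that the transition state should look like the reactant, with the breaking bond stretched only somewhat and the forming bond still long. The forecaster argued that the amino group on C1 could feed electron density into the carbon that changes partners, and that the hydroxy group on C5 would add to this push. It reasoned that the four-membered ring should give way readily to a distortion that undoes its cyclic conjugation. The forecaster expected these effects to keep the cost of the step down, so the barrier it guessed was one that should be crossed without much trouble.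

Now read the structures yourself. The labelled reaction is `N[C:1]1=[C:5](O)[CH:3]=[C:4]1[C:9]#[CH:8]>>N[C:1]1=[C:5](O)[CH:3]=[C:4]=[C:9]=[CH:8]1`. C1 carries the amino group and sits in the four-membered ring next to C4, which carries the ethynyl group made of C9 and C8. In the step C1-C4 breaks and C1-C8 forms, so C9 and C8 are taken into the ring and it becomes six-membered. The atoms that do the work, C1, C4, C9 and C8, form a ring of four atoms at the transition state.

Start with the geometry. For the new bond the optimised saddle point has a C1-C8 distance of 1.95 Å at the transition state, on the way to a C1-C8 distance of 1.42 Å at the product end of the path. The blind forecast of 2.30 Å for C1-C8 at the transition state is 0.35 Å longer than the calculated value. The bond that opens begins with a C1-C4 distance of 1.37 Å at the reactant end of the path and arrives at a C1-C4 distance of 1.57 Å at the transition state. On that bond, the forecast of 2.02 Å for C1-C4 is 0.45 Å longer than the calculated value.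

The motion across the saddle point comes next. The structure has a single imaginary frequency of 465i cm-1, and C1-C8 makes up 93% of the stretching of the two forming and breaking bonds in the imaginary mode.

How far have the two bonds come? One convention is needed here: the bond orders are of Wiberg's kind, in the IAO basis and the charges are IAO charges, at B3LYP-D3(BJ)/def2-SVP. At the saddle point the calculation finds a C1-C8 bond order of 0.48 at the transition state and a C1-C4 bond order of 0.81. Counted as progress, C1-C8 has covered 28% of the way to its product bond order, while C1-C4 has covered 52% of the way to its product bond order. Over both bonds, the two forming and breaking bonds have made 40% of their change in bond order on average. As to where the saddle point lies along the path, the blind forecast that the transition state would be early does not hold: this is a central transition state.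

Only now do we need energies, and their convention comes with them: the level is ωB97M-V/def2-TZVP//B3LYP-D3(BJ)/def2-SVP in the gas phase and the energies are given in electronic energy, unless something else is named; a barrier is counted from the minimum at the reactant end of the path. Between the two ends, the calculation gives a reaction energy of -36.1 kcal/mol in electronic energy between the minima at the two ends of the path at ωB97M-V/def2-TZVP//B3LYP-D3(BJ)/def2-SVP in the gas phase. The geometry level itself yields a 62.9 kcal/mol barrier in electronic energy above the minimum at the reactant end of the path at B3LYP-D3(BJ)/def2-SVP in the gas phase. Your question about the height is answered by a 56.9 kcal/mol barrier in electronic energy above the minimum at the reactant end of the path at ωB97M-V/def2-TZVP//B3LYP-D3(BJ)/def2-SVP in the gas phase. The blind forecast of 18.0 kcal/mol for the barrier in electronic energy above the minimum at the reactant end of the path at ωB97M-V/def2-TZVP//B3LYP-D3(BJ)/def2-SVP in the gas phase lies 38.9 kcal/mol under the calculated value.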